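`CC(=O)c1ccc(/[N:4]=[C:5](\C)[N:2]=[N+:7]=[N-:8])cc1`

Which bonds have to be made and broken here, and between which of the atoms N4, C5, N2, N7 and N8? Read them off the reaction as drawn: `CC(=O)c1ccc(/[N:4]=[C:5](\C)[N:2]=[N+:7]=[N-:8])cc1>>CC(=O)c1ccc(-[n:4]2[c:5](C)[n:2][n:7][n:8]2)cc1`. The step drawn here, read from left to right, is an azide-tetrazole ring closure.

Start on the left. You have a neutral molecule whose carbon C5 carries a methyl group and two nitrogens: N4, joined to C5 by a double bond, and N2, the near end of an azide group. That azide group is a chain from N2 through N7 to N8, with a formal plus charge on N7 and a formal minus charge on N8. N4 also carries a benzene ring, and that ring has an acetyl group para to N4.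

What do you have on the right? A tetrazole: a five-membered ring of four nitrogens and one carbon, with no formal charges. The ring carries the aryl group on one nitrogen and the methyl group on its carbon.

What is new? One bond, N4-N8, and it closes the ring. Its two partners are N4, which had C5 and a ring carbon of the aryl group as neighbours, and N8, the end atom of the azide chain, which had N7 alone. And what is gone? No link between two atoms: each pair bonded on the left is bonded on the right. Write the ring with localised bonds, and you see N4-C5 and N2-N7 each drop to a single bond and C5-N2 rise to a double bond. N4 now has three neighbours, each held by a single bond: the aryl carbon, C5 and N8.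

The comparison is of electronic energies in the gas phase; the geometries come from B3LYP-D3(BJ)/def2-SVP and stay the same at both levels; by reaction energy is meant the difference between the reactant and the product, each at its lowest located minimum. From M06-2X/def2-TZVP to ωB97M-V/def2-TZVP this step's reaction energy goes from -14.0 kcal/mol to -16.8 kcal/mol: a shift of -2.8 kcal/mol. Over 401 counted steps of this class, the shift has a median of -2.4 kcal/mol, eight of ten from -2.9 kcal/mol to -2.2 kcal/mol; among those counted, this step lies inside that span. Given a further step of the class, its reaction energy at M06-2X/def2-TZVP less 2.4 kcal/mol stands for the one at ωB97M-V/def2-TZVP, with a margin of 0.5 kcal/mol, that span's farthest reach from its median; that margin is on the change of level alone. For this step the rule yields -14.0 kcal/mol less 2.4 kcal/mol, that is -16.4 kcal/mol; at ωB97M-V/def2-TZVP the calculation gives -16.8 kcal/mol; the two values lie 0.4 kcal/mol apart, inside the margin.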